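For `COC(=O)[c:3]1c(=O)o[cH:1][cH:6][cH:7]1.C[C:9](C=O)=[CH2:4]>>COC(=O)[C@@:3]12C(=O)O[C@@H:1]([CH:6]=[CH:7]1)[C@@:9](C)(C=O)[CH2:4]2`, what becomes of C3-C4, C1-C9 and the other bonds around the reacting atoms, and where does the barrier of this step stand in its class?

As drawn, from left to right, this step is a Diels-Alder reaction of a 2-pyrone with an alkene.

C3-C4 and C1-C9 have to be made, and no bond breaks outright. The pyrone `COC(=O)[c:3]1[cH:7][cH:6][cH:1]oc1=O` is a six-membered ring of the ring oxygen, the lactone carbonyl carbon and the four ring carbons C3, C7, C6 and C1, and its reacting ends are C3 and C1. C3 carries the ester group and is bonded to the lactone carbonyl carbon; C1 carries one hydrogen and is bonded to the ring oxygen. The alkene `[CH2:4]=[C:9](C)C=O` is methacrolein, with C4-C9 as its double bond. C4 is a methylene end, and C9 carries a methyl group and a formyl group. C3-C7 and C6-C1, drawn double in the pyrone, each drop to a single bond, C7-C6 rises to a double bond, and C4-C9 drops to a single bond. In the product `COC(=O)[C@:3]12[CH:7]=[CH:6][C@H:1](OC1=O)[C@@:9](C)(C=O)[CH2:4]2` a new six-membered carbocycle runs through C3, C4, C9, C1, C6 and C7, and the lactone unit bridges C3 and C1. C3 is now a quaternary carbon bearing the ester group, and C9 is a second quaternary carbon bearing the methyl and formyl groups.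

On geometries from B3LYP-D3(BJ)/def2-SVP throughout: electronic energies in the gas phase, with barriers from the separated molecules. 19.1 kcal/mol at M06-2X/def2-TZVP, 19.0 kcal/mol at ωB97M-V/def2-TZVP: this step's barrier moves by -0.1 kcal/mol between the two. For that change the class's median is +0.1 kcal/mol over 180 steps computed alike; eight of ten lie between -0.3 kcal/mol and +0.4 kcal/mol; this step lies inside that span. A small median move, +0.1 kcal/mol: the allowance is what to mind; for a next step of this class computed alike, add the class's median to its barrier at M06-2X/def2-TZVP and allow 0.4 kcal/mol either way for the barrier at ωB97M-V/def2-TZVP: eight of ten or more of the counted steps lay inside. This step itself: 19.1 kcal/mol at M06-2X/def2-TZVP against 19.0 kcal/mol at ωB97M-V/def2-TZVP, 0.1 kcal/mol apart; with the median added 19.2 kcal/mol, 0.2 kcal/mol apart: within the allowance; on this step the median added makes the miss larger, not smaller. The 180 steps counted include this step.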